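We draw `C([CH2:9][n:6]1c(c2c(C(CC)CC)cc(n2[n:7][c:1]1-[c:4]1[c:8]([CH3:5])cc(OC)c[cH:3]1)C)=O)O`, case A, and start at its branched alkyl end: that group sits on a five-membered ring, which shares a nitrogen and a carbon with a six-membered ring holding a carbonyl, and from C1 of that ring the bond C4-C1 reaches a benzene ring with a methoxy group opposite C4. Beside it we draw `c1ccccc1[CH2:12][n:18]1[c:14]([n:10]nn1)-[c:11]1[c:13](c(C)c(c[cH:17]1)N1CCCC1)[CH3:16]`, case B, and start at its pyrrolidine ring, which hangs from a benzene ring; we step round that ring to C11, where the bond C11-C14 reaches a tetrazole ring. Energies and coordinates were computed with the neural network potential OrbMol v2. Next to the axis of case A, N6 bears a methylene carbon, N7 is bare, C8 bears a methyl group and C3 bears a hydrogen. Next to the axis of case B, C17 bears a hydrogen, C13 bears a methyl group, N10 is bare and N18 bears a methylene carbon. The flanking sets are the same in kind in both drawings, and what differs at the moving part is the ring holding those nitrogens, six-membered in case A and five-membered in case B. Each shows the passage of two joined aromatic rings through a common plane. In the flat form of case A C8 lines up with N7, and C3 with N6. We follow case A through the passage first, one ring edge at a time. The twist of one ring against the other of case A moves from about 80° through 12° in the transition state to about 75°. The dihedral angle C8-C4-C1-N6 of case A is 165° at the transition state. On the edge where C8 of case A faces N7, the closest contact at the transition state is H5···N7 at 2.43 Å. On the edge where C3 of case A faces N6, the closest contact at the saddle point is H3···H9 at 1.79 Å. Case B takes the same walk on the other half of the board. At the transition state C13 of case B faces N10 and C17 faces N18. At the saddle point the angle between the two ring planes of case B comes to 2°; it is about 70° in the first minimum and about 70° in the second minimum. The dihedral angle C13-C11-C14-N18 of case B measures 176° at the saddle. Where C13 of case B passes N10, H16···N10 closes to 2.34 Å at the transition state. Where C17 of case B passes N18, H17···H12 closes to 2.00 Å at the saddle point. Numbers mean gas-phase electronic energy, measured from the starting form. On the board go a barrier of 14.0 kcal/mol for case A and a 7.5 kcal/mol barrier for case B. Each barrier comes from one starting conformer only. The end minus the start of case A comes to 0.6 kcal/mol, and the two count as level. The end of case B lies 1.9 kcal/mol above the start, and we add a return barrier of case B of 5.6 kcal/mol. The potential was fitted to ωB97M-V with def2-TZVPD. We glance now at the bonds that carry the turn. C4-C1 of case A goes from 1.49 Å in the first minimum to 1.50 Å in the transition state and to 1.49 Å in the second minimum. C11-C14 of case B goes from 1.47 Å in the first minimum to 1.48 Å at the saddle and to 1.47 Å in the second minimum. One transition state was located per molecule, and others may exist. We look last at the ring angles beside the substituted nitrogens. The angle C4-C1-N6 of case A moves from 118° through 124° in the transition structure to 119°. The angle C11-C14-N18 of case B reads 128° at the transition state, against 123° in the first minimum and 124° in the second minimum. Now we set the two energy climbs side by side. Case A has the higher barrier, 6.5 kcal/mol above that of case B. The pyrrolidine ring, the methoxy group, the branched alkyl group and the phenyl group at the end of case B all sit outside the moving part. The molecules differ in more than the groups beside the axis.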